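Which of the two orientations of chloroacetylene `[CH:3]#[C:1]Cl` on the nitrile sulfide `O=C(c1cccc([C:2]#[N+:6][S-:9])c1)C(F)(F)F` has the lower barrier to the isothiazole ring, and what do the two transition states look like?

Start with the structures as drawn. In the nitrile sulfide, C2 carries the aryl ring and is triply bonded to N6, and N6 is bonded to the terminal atom S9. N6 has the formal positive charge and S9 the formal negative one. The aryl ring has a trifluoroacetyl group meta to C2. In chloroacetylene, C1 carries the chlorine, C3 carries the hydrogen, and the two carbons are triply bonded. The reacting ends are C2 and S9 on one partner and C1 and C3 on the other, so two pairings are open.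

Two bonds form in each path. In the substituted carbon at carbon path, C2-C1 forms and S9-C3 forms. The chlorine then stands on the ring carbon bonded to C2, in `O=C(c1cccc(-c2nscc2Cl)c1)C(F)(F)F`. The labelled reaction is `O=C(c1cccc([C:2]#[N+:6][S-:9])c1)C(F)(F)F.Cl[C:1]#[CH:3]>>O=C(c1cccc(-[c:2]2[n:6][s:9][cH:3][c:1]2Cl)c1)C(F)(F)F`. In the substituted carbon at sulfur path, C2-C3 forms and S9-C1 forms. The chlorine then stands on the ring carbon bonded to S9, in `O=C(c1cccc(-c2cc(Cl)sn2)c1)C(F)(F)F`. The labelled reaction is `O=C(c1cccc([C:2]#[N+:6][S-:9])c1)C(F)(F)F.Cl[C:1]#[CH:3]>>O=C(c1cccc(-[c:2]2[n:6][s:9][c:1](Cl)[cH:3]2)c1)C(F)(F)F`. Each product holds a five-membered ring with one sulfur and one nitrogen atom.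

A forecast from the structures alone would have to choose between these two pairings. The forecaster reasoned that the electron-withdrawing aryl ring would make C2 the electrophilic end of the nitrile sulfide. The forecaster thought that the bond from C2 would develop first and that the bond from S9 would lag. The choice should therefore rest on which alkyne carbon would be the better nucleophile toward C2. The forecaster reasoned that attack at C3 would build positive character on C1, where the chlorine lone pairs should help. The forecaster judged that the chlorine would be better placed beside S9 than beside C2 and its aryl ring. The reversed pairing was expected to gain nothing from the chlorine lone pairs. The forecaster expected that the substituted carbon at sulfur path would have the lower barrier.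

Energies are given in electronic energy at ωB97M-V/def2-TZVP//B3LYP-D3(BJ)/def2-SVP in the gas phase, unless something else is named, and a barrier is counted from the separated molecules. As for the barriers, the blind forecast that the substituted carbon at sulfur path would have the lower barrier does not hold: the barrier in electronic energy above the separated molecules at ωB97M-V/def2-TZVP//B3LYP-D3(BJ)/def2-SVP in the gas phase on the substituted carbon at carbon path, 11.4 kcal/mol, and that on the substituted carbon at sulfur path, 11.9 kcal/mol, are about the same.

Next come the transition states, where the two new bonds of each path can be measured. Bond orders are Wiberg bond orders in the IAO basis, at B3LYP-D3(BJ)/def2-SVP.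

Take the orientation that joins C2 to the chlorine-bearing carbon C1 and S9 to C3. Its optimised structure has C2-C1 at 2.38 Å and S9-C3 at 2.68 Å at the transition state of the substituted carbon at carbon path. C2-C1 has made 17% of its change in bond order, and S9-C3 has made 20% of its change in bond order. At the transition state of the substituted carbon at carbon path, S9-C3 and C2-C1 are about equally far along.

Now take the orientation that joins C2 to C3, the carbon with the hydrogen, and S9 to C1. Here the optimised structure has C2-C3 at 2.32 Å and S9-C1 at 2.80 Å at the transition state of the substituted carbon at sulfur path. C2-C3 has made 18% of its change in bond order, and S9-C1 has made 17% of its change in bond order. C2-C3 and S9-C1 are about equally far along at the transition state of the substituted carbon at sulfur path. For the position of the saddle point along each route, the transition state is early in both paths.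

Back at the energies, the barrier in electronic energy above the separated molecules at ωB97M-V/def2-TZVP//B3LYP-D3(BJ)/def2-SVP in the gas phase of the substituted carbon at sulfur path and that of the substituted carbon at carbon path lie 0.5 kcal/mol apart, which counts as about the same. The substituted carbon at carbon path and the substituted carbon at sulfur path lie too close to name a winner. A second pair of barriers completes the comparison: the barrier in electronic energy above the separated molecules at B3LYP-D3(BJ)/def2-SVP in the gas phase on the substituted carbon at carbon path, 7.6 kcal/mol, and that on the substituted carbon at sulfur path, 7.8 kcal/mol, are about the same. Between reactants and products, the reaction energy in electronic energy between the separate, relaxed molecules of the two sides at ωB97M-V/def2-TZVP//B3LYP-D3(BJ)/def2-SVP in the gas phase on the substituted carbon at carbon path, -93.0 kcal/mol, and that on the substituted carbon at sulfur path, -93.1 kcal/mol, are about the same.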